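The reaction `COC(=O)[CH:8]=[N+:2]=[N-:5].C/[N:3]=[CH:1]/CC(F)F>>COC(=O)[C@@H:8]1[N:2]=[N:5][N:3](C)[C@@H:1]1CC(F)F` has, as drawn, a methyl ester group on one reacting carbon and a two-carbon chain ending in two fluorines on the other. As drawn, from left to right, this step is a 1,3-dipolar cycloaddition of a diazo compound to an imine.

The diazo compound, `COC(=O)[CH:8]=[N+:2]=[N-:5]`, supplies a chain of three reacting atoms: C8, N2 and N5. C8 carries one hydrogen and the ester group, whose carbonyl carbon is bonded directly to it and which ends in a methoxy group. C8 is joined to N2 by a double bond, and N2 is joined to the terminal N5 by another. N2 bears a positive formal charge and N5 a negative one, and the molecule as a whole is neutral.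

The imine, `C/[N:3]=[CH:1]/CC(F)F`, supplies two reacting atoms, C1 and N3, linked by a double bond. N3 carries a methyl group. C1 carries one hydrogen and a methylene group, and that methylene carbon is bonded to a carbon bearing two fluorines and one hydrogen. The fluorines therefore stand on the second carbon out from C1.

Two bonds form between the molecules: C8-C1 forms between the two carbons, and N5-N3 forms between the terminal nitrogen of the diazo unit and the imine nitrogen. C8-N2 drops to a single bond, and C1-N3 drops to a single bond. N2-N5 is drawn as a double bond on both sides of the arrow.

The product, `COC(=O)[C@@H:8]1[N:2]=[N:5][N:3](C)[C@@H:1]1CC(F)F`, holds a new five-membered ring of two carbons and three nitrogens, with the formal charges gone. C8 and C1 are now stereocentres, drawn with defined configuration; C8 retains the ester group, C1 the fluorinated chain and N3 the methyl group.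

The geometries come from B3LYP-D3(BJ)/def2-SVP; the barriers, electronic energies in the gas phase, count from the separated molecules. This step's barrier reads 18.2 kcal/mol at B3LYP-D3(BJ)/def2-SVP and 22.0 kcal/mol at ωB97M-V/def2-TZVP, a move by +3.8 kcal/mol. The 54 steps of its class computed alike show +3.2 kcal/mol in the median for that change, eight of ten between +2.0 kcal/mol and +4.2 kcal/mol: this step lies inside that span. In eight of ten or more of these steps the class's median, added to the barrier at B3LYP-D3(BJ)/def2-SVP, gave the barrier at ωB97M-V/def2-TZVP to within 1.2 kcal/mol: on a next step of the class computed alike allow for that much. For this step too the sum came within the allowance: 21.4 kcal/mol, 0.6 kcal/mol from its barrier at ωB97M-V/def2-TZVP; taken as it is, the barrier at B3LYP-D3(BJ)/def2-SVP misses that at ωB97M-V/def2-TZVP by 3.8 kcal/mol; this step is one of the 54 steps counted.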